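In `CO/[CH:5]=[CH:1]/[CH:4]=[CH2:8].O=C(C1CC1)[CH:3]=[CH2:6]>>CO[C@@H:5]1[CH:1]=[CH:4][CH2:8][C@@H:3](C(=O)C2CC2)[CH2:6]1`, a methoxy group sits on C5, at one end of the chain C5, C1, C4, C8, while C8 is a methylene end. On the other partner, C3 bears a ketone carbonyl with a cyclopropyl ring, and C6 is a methylene end.

As drawn, from left to right, this step is a Diels-Alder reaction.

C8-C3 and C5-C6 form as new bonds; C4-C1 rises to a double bond, while C8-C4, C1-C5 and C3-C6 each drop to a single bond. At the transition state, which is exo and has the ketone carbonyl s-cis to the reacting double bond beside it, the reacting atoms form a ring of six atoms.

From these structures alone, the forecaster reasoned that the methoxy group would push electron density into the diene. It expected the ketone to pull density away from the partner's double bond. The forecaster judged that this polar match should bring the barrier noticeably below that of an unsubstituted pair. The forecaster reasoned that exchanging pi bonds for sigma bonds in a new ring should release energy.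

How high, then, is the saddle point? The setting, unless another is named: electronic energy, ωB97M-V/def2-TZVP//B3LYP-D3(BJ)/def2-SVP, the gas phase, with a barrier measured from the separated molecules. In that setting the calculation gives a barrier of 16.9 kcal/mol in electronic energy above the separated molecules at ωB97M-V/def2-TZVP//B3LYP-D3(BJ)/def2-SVP in the gas phase. The blind forecast of 16.0 kcal/mol for the barrier in electronic energy above the separated molecules at ωB97M-V/def2-TZVP//B3LYP-D3(BJ)/def2-SVP in the gas phase proved 0.9 kcal/mol too low, which counts as a hit.

The bare electronic energy is only the start of the ladder. Zero-point energy is the vibrational energy that a molecule keeps even in its lowest vibrational state. Including that term, the saddle point stands at a barrier of 18.4 kcal/mol in electronic energy with zero-point energy above the separated molecules at ωB97M-V/def2-TZVP//B3LYP-D3(BJ)/def2-SVP in the gas phase. Next comes a barrier of 17.7 kcal/mol in enthalpy above the separated molecules at ωB97M-V/def2-TZVP//B3LYP-D3(BJ)/def2-SVP in the gas phase. The step to free energy brings a barrier of 31.3 kcal/mol in free energy (harmonic, 1 atm) above the separated molecules at ωB97M-V/def2-TZVP//B3LYP-D3(BJ)/def2-SVP in the gas phase. Treating the low modes after Grimme yields a barrier of 32.2 kcal/mol in free energy (low modes after Grimme, 1 atm) above the separated molecules at ωB97M-V/def2-TZVP//B3LYP-D3(BJ)/def2-SVP in the gas phase. A change of standard state gives a barrier of 29.4 kcal/mol in free energy (harmonic, 1 M) above the separated molecules at ωB97M-V/def2-TZVP//B3LYP-D3(BJ)/def2-SVP in the gas phase. With both changes in place, the calculation arrives at a barrier of 30.3 kcal/mol in free energy (low modes after Grimme, 1 M) above the separated molecules at ωB97M-V/def2-TZVP//B3LYP-D3(BJ)/def2-SVP in the gas phase.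

Another starting point is the complex that the partners form. From there the computed climb is a barrier of 18.9 kcal/mol in electronic energy above the complex of the two partners at ωB97M-V/def2-TZVP//B3LYP-D3(BJ)/def2-SVP in the gas phase. Its free-energy counterpart is a barrier of 22.5 kcal/mol in free energy (harmonic, 1 atm) above the complex of the two partners at ωB97M-V/def2-TZVP//B3LYP-D3(BJ)/def2-SVP in the gas phase. The geometry level allows the same comparison of the two starting points. Counted from the complex of the two partners the barrier in electronic energy at B3LYP-D3(BJ)/def2-SVP in the gas phase is 3.9 kcal/mol higher than counted from the separated molecules. The depth of the complex is no sharp number here: in a double-zeta basis close partners borrow each other's basis functions, and that lowers both the complex and the transition state by a few kcal/mol against the separated molecules.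

There remains the question of where the step leads. The path ends at a reaction energy of -39.4 kcal/mol in electronic energy between the minima at the two ends of the path at ωB97M-V/def2-TZVP//B3LYP-D3(BJ)/def2-SVP in the gas phase. The geometry level has a reaction energy of -34.9 kcal/mol in electronic energy between the minima at the two ends of the path at B3LYP-D3(BJ)/def2-SVP in the gas phase. The two sides show a reaction energy of -43.1 kcal/mol in electronic energy between the separate, relaxed molecules of the two sides at ωB97M-V/def2-TZVP//B3LYP-D3(BJ)/def2-SVP in the gas phase. The blind forecast of -38.0 kcal/mol for the reaction energy in electronic energy between the separate, relaxed molecules of the two sides at ωB97M-V/def2-TZVP//B3LYP-D3(BJ)/def2-SVP in the gas phase proved 5.1 kcal/mol too high.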